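Reading the groups off the structure: in `C[C:6]1=[C:4](C=O)[CH2:8][N:5]=[N:3][CH2:1]1` a methyl group sits on C6 and a formyl group on C4, and those two carbons carry the ring's one carbon-carbon double bond. The whole step as drawn is `C[C:6]1=[C:4](C=O)[CH2:8][N:5]=[N:3][CH2:1]1>>C[C:6]([C:4](C=O)=[CH2:8])=[CH2:1].[N:5]#[N:3]`. As drawn, from left to right, this step is a retro-Diels-Alder loss of dinitrogen from a 3,6-dihydropyridazine to a diene.

The ring has six atoms: going round, C6, C4, C8, N5, N3 and C1, and C1 closes back onto C6. C8 and C1 are both methylene carbons. C8 stands between C4 and N5, C1 between C6 and N3. Each nitrogen therefore carries one ring carbon and its nitrogen partner, and no hydrogen. The formyl group is on the carbon directly bonded to C8, and the methyl group is on the carbon directly bonded to C1, so the two halves of the ring are different. No atom carries a formal charge on either side of the arrow.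

Two bonds break: C8-N5 and C1-N3. That opens the ring and frees N5 and N3 as one small molecule, in which N3-N5 rises to a triple bond. C8-C4 rises to a double bond, and so does C6-C1. C4-C6 drops to a single bond. One molecule goes in and two come out. The organic product `[CH2:1]=[C:6](C)[C:4](=[CH2:8])C=O` has no ring, and C8 and C1 are now its two methylene ends, each keeping its two hydrogens; the other product is `N#N`. Neither the formyl group nor the methyl group changes a bond of its own in the step.

On geometries from B3LYP-D3(BJ)/def2-SVP throughout: electronic energies in the gas phase, with barriers from the reactant at its lowest located minimum. Between M06-2X/def2-TZVP and ωB97M-V/def2-TZVP this step's barrier moves by +1.2 kcal/mol: from 13.0 kcal/mol to 14.2 kcal/mol. In its class, 326 steps computed alike, the same change comes to +1.1 kcal/mol in the median and to between +0.9 kcal/mol and +1.5 kcal/mol in eight of ten: this step lies inside that span. Add the class's median to a barrier at M06-2X/def2-TZVP: in eight of ten or more of these steps the sum lay within 0.4 kcal/mol of the barrier at ωB97M-V/def2-TZVP; on a next step of the class allow for as much. For this step too the sum came within the allowance: 14.1 kcal/mol, 0.1 kcal/mol from its barrier at ωB97M-V/def2-TZVP.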